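The bonds that have to be made and broken carry their atom labels in the reaction as drawn: `FC(F)(F)[C:9]#[N+:5][O-:6].C[C:3](C)=[N:7]CC#N>>C[C:3]1(C)[O:6][N:5]=[C:9](C(F)(F)F)[N:7]1CC#N`. The step drawn here, read from left to right, is a 1,3-dipolar cycloaddition of a nitrile oxide to an imine.

The nitrile oxide `FC(F)(F)[C:9]#[N+:5][O-:6]` has a chain of three reacting atoms, C9, N5 and O6. C9 is joined to N5 by a triple bond, N5 carries a formal positive charge, and O6, joined to N5 by a single bond, carries a formal negative charge. C9 also bears a trifluoromethyl group. The imine `C[C:3](C)=[N:7]CC#N` has its double bond between C3 and N7. C3 bears two methyl groups and no hydrogen. N7 bears a cyanomethyl group, a methylene joined to a cyano group, and neither the methylene nor the cyano group has a bond on the list of changes. Neither molecule contains a ring, and each is neutral overall.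

Two bonds form: C9-N7 joins the carbon of the nitrile oxide to the nitrogen of the imine, and O6-C3 joins the oxygen of the nitrile oxide to the imine carbon. None of the bonds breaks outright. C9-N5 drops to a double bond, N7-C3 drops to a single bond, and O6-N5 is drawn single on both sides of the arrow.

What is new in the product `C[C:3]1(C)[O:6][N:5]=[C:9](C(F)(F)F)[N:7]1CC#N` is a five-membered ring of O6, N5, C9, N7 and C3, drawn with no formal charges. C3 now bears O6, N7 and its two methyl groups, and N7 now bears C3, C9 and the cyanomethyl group.

Gas phase, electronic energies, barriers from the separated molecules; the geometries come from B3LYP-D3(BJ)/def2-SVP. This step's barrier is 10.1 kcal/mol at B3LYP/def2-SVP and 2.2 kcal/mol at B3LYP-D3(BJ)/def2-SVP: it moves by -7.9 kcal/mol. Over 57 steps of the class, computed alike, that change has a median of -7.9 kcal/mol; its middle eight tenths run from -9.2 kcal/mol to -5.7 kcal/mol: this step lies inside that span. For a next step of this class computed alike: add the class's median to the barrier at B3LYP/def2-SVP and allow for 2.2 kcal/mol: in eight of ten or more of these steps the sum lay that near the barrier at B3LYP-D3(BJ)/def2-SVP. For this step too the sum came within the allowance: 2.2 kcal/mol, 0.0 kcal/mol from its barrier at B3LYP-D3(BJ)/def2-SVP; with nothing added the two barriers lie 7.9 kcal/mol apart; this step is itself among the 57 steps counted.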